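On seeing `C[C:6](=[O:8])C(=O)C[CH2:3]N` set beside `C[C:6]1([OH:8])C(=O)C[CH:3]1N`, the forecaster thought of a neutral ring closure of the aldol kind, in which a carbon bonds to a carbonyl carbon while its hydrogen moves to the carbonyl oxygen in the same event. The drawn structures fix the bookkeeping. C3 carries the amino group and the hydrogen H3. C6 carries the methyl group and the oxygen O8, and it is joined to the second carbonyl carbon. In the step C3-H3 breaks, O8-H3 forms and C3-C6 forms, so a four-membered carbocycle with a tertiary alcohol on C6 is closed. The labelled reaction is `C[C:6](C(=O)C[CH2:3]N)=[O:8]>>C[C:6]1([OH:8])C(=O)C[CH:3]1N`.

The forecaster reasoned that C3, H3, O8 and C6 would have to sit in one small ring at the saddle point. It reasoned that such a four-centre transfer should be very costly, since the bond from carbon to hydrogen would have to be largely broken before the oxygen could accept the hydrogen at a reasonable angle. The forecaster argued that the orbitals of the new carbon-carbon bond and of the moving hydrogen would be forced into nearly orthogonal arrangements. The amino group was expected to help by stabilising carbanion-like character at C3, a premise that is probably mistaken since this group is chiefly a lone-pair donor, and the neighbouring carbonyl group was expected to make C6 a better acceptor. The forecaster judged that neither effect could overcome the four-centre geometry, so it expected a barrier of the kind met in very hard thermal rearrangements. The forecaster assumed that the small ring of the product would make the step energetically unfavourable, and it inferred that the transition state should lie toward the product side. The hydrogen was expected to be past the midpoint of its transfer there, with the bond to carbon stretched and the bond to oxygen already close.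

The optimised saddle point has the reacting atoms in a ring of four atoms, and it carries a single imaginary frequency of 1921i cm-1. The motion along that mode belongs to the hydrogen: C3-H3 makes up 57% of the stretching of the three forming and breaking bonds in the imaginary mode, and O8-H3 makes up 43% of the stretching of the three forming and breaking bonds in the imaginary mode. The breaking bond starts from C3-H3 measuring 1.10 Å at the reactant end of the path. The calculation then finds C3-H3 measuring 1.60 Å at the transition state. For this distance, the forecast of 1.48 Å for C3-H3 is 0.12 Å shorter than the calculated value and counts as a hit. The hydrogen's new partner comes next, and the computed structure has O8-H3 measuring 1.32 Å. The forecast of 1.24 Å for O8-H3 is 0.08 Å shorter than the calculated value and counts as a hit. The carbon-carbon contact of the same structure shows C3-C6 measuring 2.05 Å, to be set beside C3-C6 measuring 1.58 Å at the product end of the path.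

How far has each bond come at this geometry? One convention is needed here: bond orders are Wiberg bond orders in the IAO basis and charges are IAO charges, at B3LYP-D3(BJ)/def2-SVP. By that count C3-H3 has made 82% of its change in bond order at the transition state, whereas C3-C6 has made 42% of its change in bond order and O8-H3 has made 31% of its change in bond order. Over the set, the three forming and breaking bonds have made 52% of their change in bond order on average. On the place of the saddle point along the path, the blind forecast that the transition state would be late does not hold: this is a central transition state.

The charges describe the moving hydrogen and the oxygen that receives it. The hydrogen appears as H3 with a charge of 0.14 e at the reactant end of the path and as H3 with a charge of 0.36 e at the transition state. The oxygen appears as O8 with a charge of -0.39 e at the reactant end of the path and as O8 with a charge of -0.61 e at the transition state.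

What remains is the energy, and its convention comes with it: barriers are counted from the minimum at the reactant end of the path; unless something else is named they are given in electronic energy, in the gas phase, at ωB97M-V/def2-TZVP//B3LYP-D3(BJ)/def2-SVP. The two minima are separated by a 12.4 kcal/mol reaction energy in electronic energy between the minima at the two ends of the path at ωB97M-V/def2-TZVP//B3LYP-D3(BJ)/def2-SVP in the gas phase. The climb to the saddle point comes out as a 90.7 kcal/mol barrier in electronic energy above the minimum at the reactant end of the path at ωB97M-V/def2-TZVP//B3LYP-D3(BJ)/def2-SVP in the gas phase. Against that value, the blind forecast of 61.0 kcal/mol for the barrier in electronic energy above the minimum at the reactant end of the path at ωB97M-V/def2-TZVP//B3LYP-D3(BJ)/def2-SVP in the gas phase lies 29.7 kcal/mol under the calculated value.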